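One new bond has to be made in `COC(=O)C[C:7]#[N+:5][N-:8]/[C:4](C)=[N:2]/C(C)C>>COC(=O)C[c:7]1[n:5][n:8][c:4](C)[n:2]1C(C)C`, and that bond is C7-N2. Nothing has to leave the molecule.

As drawn, from left to right, this step is a ring closure of an N-imidoyl nitrile imine to a 4H-1,2,4-triazole.

N2 carries the isopropyl group and C7 carries the methylene group that leads to the ester group, so closing C7-N2 gives a five-membered ring of C7, N5, N8, C4 and N2. The drawn bonds in that ring have to be redistributed as well. C4-N2 drops to a single bond, N8-C4 rises to a double bond, and C7-N5, triple in the drawing, drops to a double bond. The plus charge on N5 and the minus charge on N8 of the reactant are gone in the product, which is drawn neutral.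

For a synthetic chemist the drawing is the easy part: one ring, one new bond. The energies cannot be read off it. How high is the barrier to this closure, what is the reaction energy, and how far does each number differ from level to level?

The saddle point and the minima on both sides were optimised at B3LYP-D3(BJ)/def2-SVP, and each other level here is a single point on those structures. The setting, unless another is named: electronic energy, B3LYP-D3(BJ)/def2-SVP, the gas phase, with a barrier measured from the reactant at its lowest located minimum.

So what does the closure have to pass at the level of the geometry? The step has a barrier of 2.4 kcal/mol at B3LYP-D3(BJ)/def2-SVP in the gas phase, in electronic energy, above the reactant at its lowest located minimum. Keeping the functional of the geometry and swapping the basis set, the calculation arrives at a barrier of 1.6 kcal/mol at B3LYP-D3(BJ)/6-31G(d)//B3LYP-D3(BJ)/def2-SVP in the gas phase, in electronic energy, above the reactant at its lowest located minimum. Another level brings a barrier of 3.0 kcal/mol at PBE0-D3(BJ)/def2-TZVP//B3LYP-D3(BJ)/def2-SVP in the gas phase, in electronic energy, above the reactant at its lowest located minimum. Next comes a barrier of 3.5 kcal/mol at M06-2X/def2-TZVP//B3LYP-D3(BJ)/def2-SVP in the gas phase, in electronic energy, above the reactant at its lowest located minimum. The final level in the series has a barrier of 1.7 kcal/mol at ωB97M-V/def2-TZVP//B3LYP-D3(BJ)/def2-SVP in the gas phase, in electronic energy, above the reactant at its lowest located minimum.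

Now the energy balance of the ring closure, level by level in the same order. The closure starts with a reaction energy of -59.7 kcal/mol at B3LYP-D3(BJ)/def2-SVP in the gas phase, in electronic energy, between the reactant and the product, each at its lowest located minimum. The basis set swap gives a reaction energy of -61.4 kcal/mol at B3LYP-D3(BJ)/6-31G(d)//B3LYP-D3(BJ)/def2-SVP in the gas phase, in electronic energy, between the reactant and the product, each at its lowest located minimum. Then comes a reaction energy of -64.5 kcal/mol at PBE0-D3(BJ)/def2-TZVP//B3LYP-D3(BJ)/def2-SVP in the gas phase, in electronic energy, between the reactant and the product, each at its lowest located minimum. The next entry is a reaction energy of -64.6 kcal/mol at M06-2X/def2-TZVP//B3LYP-D3(BJ)/def2-SVP in the gas phase, in electronic energy, between the reactant and the product, each at its lowest located minimum. The series closes with a reaction energy of -67.1 kcal/mol at ωB97M-V/def2-TZVP//B3LYP-D3(BJ)/def2-SVP in the gas phase, in electronic energy, between the reactant and the product, each at its lowest located minimum.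

How far does each barrier stand from the one at the level of the geometry? For the basis set swap, set against B3LYP-D3(BJ)/def2-SVP, B3LYP-D3(BJ)/6-31G(d)//B3LYP-D3(BJ)/def2-SVP moves the barrier, counted from the reactant at its lowest located minimum, by 0.8 kcal/mol: the two values count as about the same; both barriers are in electronic energy in the gas phase. Turning to the next level, set against B3LYP-D3(BJ)/def2-SVP, PBE0-D3(BJ)/def2-TZVP//B3LYP-D3(BJ)/def2-SVP moves the barrier, counted from the reactant at its lowest located minimum, by 0.6 kcal/mol: the two values count as about the same; both barriers are in electronic energy in the gas phase. For the level after it, set against B3LYP-D3(BJ)/def2-SVP, M06-2X/def2-TZVP//B3LYP-D3(BJ)/def2-SVP raises the barrier, counted from the reactant at its lowest located minimum, by 1.1 kcal/mol; both barriers are in electronic energy in the gas phase. Finally, set against B3LYP-D3(BJ)/def2-SVP, ωB97M-V/def2-TZVP//B3LYP-D3(BJ)/def2-SVP moves the barrier, counted from the reactant at its lowest located minimum, by 0.7 kcal/mol: the two values count as about the same; both barriers are in electronic energy in the gas phase.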